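`CC(=O)[C@@H:5]([C:7](C)=[O:6])[SiH:3](C)C`

Start with what is actually drawn. C5 is a saturated carbon that carries one hydrogen, two acetyl groups and the silyl group Si3, and Si3 itself bears one hydrogen and two methyl groups. One of the two acetyl groups holds C7 and O6; the other carries no label of interest.

Drawn in full, the step is `CC(=O)[C@@H:5]([C:7](C)=[O:6])[SiH:3](C)C>>CC(=O)/[CH:5]=[C:7](\C)[O:6][SiH:3](C)C`. Si3-C5 breaks, Si3-O6 forms, C5-C7 rises to a double bond and C7-O6 drops to a single bond.

As drawn, from left to right, this step is a 1,3-shift of a silyl group from carbon to oxygen.

What might one make of that from the structures alone? The forecaster reasoned that silicon would be able to bind the incoming O6 while Si3-C5 stayed largely intact. It concluded that Si3-O6 would change ahead of Si3-C5. The forecaster pictured both changes within a single smooth stage with one transition state. The forecaster reasoned that both carbonyl groups on C5 would stabilise the negative charge building on that carbon. It argued that the strong drive toward the silicon-oxygen bond would keep the transition state central on the path. It guessed a figure for the barrier from these same groups.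

Now the calculation, and its terms. What follows is electronic energy at B3LYP-D3(BJ)/def2-SVP in the gas phase wherever nothing else is named, with each barrier counted from the minimum at the reactant end of the path. Charges are IAO charges and bond orders are Wiberg bond orders in the IAO basis.

Where does Si3 stand between C5 and O6 near the start of the stretch? At 1% of the stretch of the path in which the bonds change the electronic energy at B3LYP-D3(BJ)/def2-SVP in the gas phase is 10.5 kcal/mol above the minimum at the reactant end of the path, with Si3-O6 at 2.49 Å (bond order 0.09), Si3-C5 at 2.00 Å (0.75).

Where does the transition state lie? The transition state lies at 55% of the stretch of the path in which the bonds change. Its shape is s-cis, with the oxygen of the non-reacting carbonyl group on C5 on the same side of its bond to C5 as the forming double bond C5-C7.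

What is left of Si3-C5 there, and what has Si3-O6 become? At 55% of the stretch of the path in which the bonds change the electronic energy at B3LYP-D3(BJ)/def2-SVP in the gas phase is 26.5 kcal/mol above the minimum at the reactant end of the path, with Si3-O6 at 1.98 Å (bond order 0.41), Si3-C5 at 2.34 Å (0.34). At 55% of that stretch the path is not yet at its end: the energy there lies 39.6 kcal/mol above the minimum at the product end of the path. The step has a reaction energy of -13.1 kcal/mol in electronic energy between the minima at the two ends of the path at B3LYP-D3(BJ)/def2-SVP in the gas phase.

How many stages does the path run in? The blind forecast that the path would run in one stage holds: along the path the bonds change in one stage.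

How far have the bonds come at the transition state? The blind forecast that the transition state would be central holds: judged by how far the bond changes have come at the transition state, 55% on average (under 40% early, over 60% late), the transition state is central; the per cent of the stretch says where it lies on the way, which is another measure.

How do Si3-C5 and Si3-O6 compare at that point? Si3-C5 and Si3-O6 are about equally far along at the transition state.

At which point of the stretch is each of them halfway? Si3-O6 is half changed at 52% of the stretch of the path in which the bonds change, and Si3-C5 is half changed at 52% of that stretch. The sequence of these two bonds: the blind forecast that Si3-O6 would change before Si3-C5 along the path stays open: the calculation does not settle it.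

How high is the barrier, then? The calculation gives a 24.5 kcal/mol barrier in electronic energy above the minimum at the reactant end of the path at ωB97M-V/def2-TZVP//B3LYP-D3(BJ)/def2-SVP in the gas phase. Beside it stands a 26.5 kcal/mol barrier in electronic energy above the minimum at the reactant end of the path at B3LYP-D3(BJ)/def2-SVP in the gas phase. The blind forecast of 27.0 kcal/mol for the barrier in electronic energy above the minimum at the reactant end of the path at B3LYP-D3(BJ)/def2-SVP in the gas phase came out 0.5 kcal/mol too high, which counts as a hit.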